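`CC(C)(C)[C:4](=[O:5])[N-:3][N+:2]#[C:8]c1ccc(F)cc1`

A tert-butyl group sits on C4, and the same carbon carries O5 as a carbonyl oxygen and N3 as its nitrogen neighbour. C4 thus has three neighbours: the quaternary carbon of the tert-butyl group, O5 and N3. N3 bears a formal negative charge and is bonded to N2, which bears a formal positive charge. N2 is triply bonded to C8, and C8 carries a para-fluorophenyl group. O5, C4, N3, N2 and C8 form an open chain of five atoms, with O5 at one end and C8 at the other. The reaction as drawn is `CC(C)(C)[C:4](=[O:5])[N-:3][N+:2]#[C:8]c1ccc(F)cc1>>CC(C)(C)[c:4]1[o:5][c:8](-c2ccc(F)cc2)[n:2][n:3]1`. The step drawn here, read from left to right, is a ring closure of an N-acyl nitrile imine to a 1,3,4-oxadiazole.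

The product has a five-membered ring, with two nitrogens, one oxygen and two carbons in it. Both substituents stay in place: the tert-butyl group on C4 and the para-fluorophenyl group on C8. The bond drawn as forming is C8-O5, and it closes the ring. In the product, O5 is bonded to both C4 and C8, and N3 and N2 stand side by side in the ring. In the ring as drawn, C4-O5 drops to a single bond and N3-C4 rises to a double bond. C8-N2, triple in the reactant, is drawn double in the ring. The formal charges on N3 and N2 are gone in the product, which is drawn neutral.

For the path, energies are given in electronic energy at B3LYP-D3(BJ)/def2-SVP in the gas phase and a barrier is counted from the minimum at the reactant end of the path, unless something else is named. Bond orders are Wiberg bond orders in the IAO basis and charges are IAO charges. The path runs in one stage. The bond to watch is C8-O5, between the two ends of the open chain. Where does the transition state lie? The transition state is reached at 29% of the stretch of the path in which the bonds change. The atoms to read there are C8 and O5. 29% of the way along the stretch of the path in which the bonds change, the electronic energy at B3LYP-D3(BJ)/def2-SVP in the gas phase lies 6.3 kcal/mol above the minimum at the reactant end of the path; C8-O5 measures 2.31 Å (bond order 0.21). How high is the barrier at this point? The calculation gives a barrier of 6.3 kcal/mol at B3LYP-D3(BJ)/def2-SVP in the gas phase, in electronic energy, above the minimum at the reactant end of the path. Beside it stands a barrier of 4.9 kcal/mol at ωB97M-V/def2-TZVP//B3LYP-D3(BJ)/def2-SVP in the gas phase, in electronic energy, above the minimum at the reactant end of the path. How far has C8-O5 changed in bond order at the transition state? At the transition state the forming bond stands at 16% of its change in bond order; under 40% counts as early and over 60% as late, so it is early; the per cent of the stretch measures something else, the place on the way. Where on the path does C8-O5 reach the middle of its change? C8-O5 is half changed at 63% of the stretch of the path in which the bonds change. The atoms to read next are again C8 and O5. 77% of the way along the stretch of the path in which the bonds change, the electronic energy at B3LYP-D3(BJ)/def2-SVP in the gas phase lies 6.6 kcal/mol below the minimum at the reactant end of the path; C8-O5 measures 1.72 Å (bond order 0.75). The point at 77% of that stretch is not the path's end: its energy stands 26.5 kcal/mol above the minimum at the product end of the path. The step comes with a -33.1 kcal/mol reaction energy at B3LYP-D3(BJ)/def2-SVP in the gas phase, in electronic energy, between the minima at the two ends of the path. With the geometries unchanged, a better level, ωB97M-V/def2-TZVP, gives this step a reaction energy of -42.8 kcal/mol.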